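`CC(=O)/[CH:6]=[N+:4](\C)[CH2-:3].C[C:9](CO)=[CH2:8]`

Same in both reactions: the dipole `CC(=O)/[CH:6]=[N+:4](\C)[CH2-:3]`. C6 carries an acetyl group and is double-bonded to N4, N4 has a methyl group and the formal plus charge, and C3 is a methylene end with the formal minus charge. Also the same: the alkene has a methylene end, C8, and a methyl group on its other carbon, C9.

The reaction as drawn, for the hydroxymethyl case: `CC(=O)/[CH:6]=[N+:4](\C)[CH2-:3].C[C:9](CO)=[CH2:8]>>CC(=O)[C@H:6]1[N:4](C)[CH2:3][CH2:8][C@:9]1(C)CO`. Two bonds form, C6-C9 and C3-C8, and C9-C8 and C6-N4 each drop to a single bond. The product `CC(=O)[C@H]1N(C)CC[C@]1(C)CO` has a five-membered ring with one nitrogen in it.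

What differs is the second group on C9. The alkene `[CH2:8]=[C:9](C)CO` has hydroxymethyl there, joined through carbon; the alkene `[CH2:8]=[C:9](C)OC` has methoxy, joined through oxygen. The change sits directly on an atom that takes on a new bond, and C8 is its neighbour.

Open questions for myself: how high is the barrier in each case? Does the group show up at C6-C9, the bond on its own carbon, or also at C3-C8, on the other alkene end? Which atoms carry a different charge?

Ground rules: unless the sentence names something else, read every energy as electronic energy at ωB97M-V/def2-TZVP on geometries from B3LYP-D3(BJ)/def2-SVP in the gas phase and every barrier as measured from the separated molecules. One more convention: charges are IAO charges and bond orders are Wiberg bond orders in the IAO basis, at B3LYP-D3(BJ)/def2-SVP.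

In the calculation, from the methoxy member to the hydroxymethyl member the barrier in electronic energy above the separated molecules at ωB97M-V/def2-TZVP//B3LYP-D3(BJ)/def2-SVP in the gas phase goes down by 4.7 kcal/mol, from 9.6 kcal/mol to 4.9 kcal/mol.

Turning to the saddle points, the transition state is early in both members. Start at the carbon that carries the change: how long is C6-C9, and how long is C3-C8 beside it? C6-C9 at the transition state of the methoxy member, 2.56 Å, is longer than C3-C8, 2.20 Å. Same two bonds in the hydroxymethyl member: C3-C8 at the transition state of the hydroxymethyl member, 2.21 Å, is shorter than C6-C9, 2.55 Å. Lined up across the pair, the two members are about the same in the C6-C9 distance, the C3-C8 distance, the charge on C6 and the charge on C3, all at the transition state.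

Where does each step end? The reaction energy in electronic energy between the separate, relaxed molecules of the two sides at ωB97M-V/def2-TZVP//B3LYP-D3(BJ)/def2-SVP in the gas phase for the methoxy member, -54.1 kcal/mol, is higher than that for the hydroxymethyl member, -61.6 kcal/mol.

Back to the transition state and the two alkene carbons, beginning with C9, which holds the varied group. The charge on C9 at the transition state of the methoxy member, 0.20 e, is more positive than that at the transition state of the hydroxymethyl member, -0.01 e. At its neighbour, the charge on C8 at the transition state of the methoxy member, -0.38 e, is more negative than that at the transition state of the hydroxymethyl member, -0.32 e.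

Does the charge on C8 go along with the barrier in this pair?

In this pair the lower barrier in electronic energy above the separated molecules at ωB97M-V/def2-TZVP//B3LYP-D3(BJ)/def2-SVP in the gas phase goes with the less negative charge on C8 at the transition state.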